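Both reactants are bridged bicyclic lactones, and the reaction of the methoxy member is drawn as `CO[C:11]1=[CH:9][C@H:2]2[C:7](=O)[O:1][C@:10]1(C(F)(F)F)[CH:3]=[CH:4]2>>O=[C:7]=[O:1].CO[c:11]1[c:10](C(F)(F)F)[cH:3][cH:4][cH:2][cH:9]1`. The trifluoromethyl member starts instead from `O=[C:7]1[C@H:2]2[CH:4]=[CH:3][C@@:10](C(F)(F)F)([O:1]1)[C:11](C(F)(F)F)=[CH:9]2` and gives `FC(F)(F)[c:10]1[cH:3][cH:4][cH:2][cH:9][c:11]1C(F)(F)F` along with the same carbon dioxide. Three bridges of two atoms each join C2 and C10: C7 with O1, C4 with C3, and C9 with C11. C10 carries a trifluoromethyl group in both members. The bonds that must break are C2-C7 and C10-O1. C7 and O1 leave as carbon dioxide, and the six-membered carbon ring that remains is a benzene ring in the product.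

What differs is the one group on C11: methoxy in one member, trifluoromethyl in the other. C11 is neither end of a breaking bond. It stands next to C10, the carbon whose bond to O1 is lost, and its double bond runs to C9, the carbon that links it to C2. In the trifluoromethyl member, adjacent carbons C10 and C11 therefore each carry a trifluoromethyl group.

From these structures the forecaster reasoned that C10-O1 would run ahead of C2-C7 and that C10 would take on partial positive character. It reasoned that a trifluoromethyl group on C11 would destabilise that centre by induction, and it expected a methoxy group to leave the barrier lower. The forecaster concluded that the methoxy member would react with the lower barrier. It guessed a definite gap between the two barriers.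

Unless something else is named, an energy here is an electronic energy at ωB97M-V/def2-TZVP on geometries from B3LYP-D3(BJ)/def2-SVP in the gas phase, and a barrier is counted from the reactant at its lowest located minimum. On the direction of the effect, the blind forecast that the methoxy member would have the lower barrier does not hold: the barrier in electronic energy above the reactant at its lowest located minimum at ωB97M-V/def2-TZVP//B3LYP-D3(BJ)/def2-SVP in the gas phase for the trifluoromethyl member, 20.9 kcal/mol, is lower than that for the methoxy member, 23.0 kcal/mol. The blind forecast of 2.5 kcal/mol for the gap by which the methoxy member would lie below the other, both barriers taken in electronic energy above the reactant at its lowest located minimum at ωB97M-V/def2-TZVP//B3LYP-D3(BJ)/def2-SVP in the gas phase, came out 4.6 kcal/mol too large. Going from the trifluoromethyl group to the methoxy group on C11, the barrier in electronic energy above the reactant at its lowest located minimum at ωB97M-V/def2-TZVP//B3LYP-D3(BJ)/def2-SVP in the gas phase of the methoxy member lies 2.1 kcal/mol above that of the trifluoromethyl member.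

The transition states come next, bond by bond. By bond order is meant the Wiberg bond order in the IAO basis, at B3LYP-D3(BJ)/def2-SVP. The group on C11 stands one bond from C10. The bond to ask about then is C10-O1, at the carbon beside the varied group. C2-C7 is the bond to set against it. At the transition state of the methoxy member, C10-O1 is further along than C2-C7. Across the pair, the two members are about the same in the mean share of their change in bond order that the two breaking bonds have made, the share of its change in bond order that C2-C7 has made and the share of its change in bond order that C10-O1 has made, all at the transition state.

A further measure for each transition state is how evenly its bonds change. Here, the synchronicity at the transition state of the trifluoromethyl member, 0.79, is larger than that at the transition state of the methoxy member, 0.72.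

Both steps end in carbon dioxide and a benzene ring. The reaction energy in electronic energy between the separate, relaxed molecules of the two sides at ωB97M-V/def2-TZVP//B3LYP-D3(BJ)/def2-SVP in the gas phase for the trifluoromethyl member, -45.7 kcal/mol, and that for the methoxy member, -45.2 kcal/mol, are about the same.

For the pair of barriers on the geometries' own level, the barrier in electronic energy above the reactant at its lowest located minimum at B3LYP-D3(BJ)/def2-SVP in the gas phase for the trifluoromethyl member, 15.8 kcal/mol, is lower than that for the methoxy member, 17.2 kcal/mol.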